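How high is the barrier of the step below, how long are its two forming bonds at the transition state, and how far along the path does that transition state stand?

The forecaster could see the structures, the bonds that change, the level and the medium; every number of the calculation stayed hidden from it. The step as drawn is `CO/[C:6]([CH:1]=[CH2:5])=[CH:7]\CCC/[CH:4]=[CH:9]/F>>CO[C:6]1=[CH:1][CH2:5][C@@H:9](F)[C@@H:4]2CCC[C@H:7]12`. The step drawn here, read from left to right, is an intramolecular Diels-Alder reaction.

The structures can be read as follows. The carbons C5, C1, C6 and C7 form the diene, with the methoxy group on C6. The dienophile is the double bond C4-C9, with the fluorine on C9. A chain of three methylene groups links C7 to C4. Two bonds form, C5-C9 and C7-C4. C1-C6 rises to a double bond, and C5-C1, C6-C7 and C9-C4 each drop to a single bond. The product holds a five-membered ring fused to a six-membered ring, and the methoxy group stands on the double bond of the six-membered ring.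

The forecaster reasoned that the methoxy group raised the highest occupied orbital of the diene. It thought that the same group concentrated density at C7, the more nucleophilic end. The forecaster judged the fluorine on C9 a weak activator and the dienophile essentially an isolated alkene. It concluded that the two partners were poorly matched electronically. The tether should give some entropic help. The forecaster expected the three-atom tether and the twist of the diene into a cisoid arrangement to add to the climb. From these items the forecaster inferred a figure for the free-energy barrier.

For the lengths, the ring closure and the electronic bias should force C7-C4 to be the shorter bond. The bond C5-C9 to the fluorine-bearing carbon should trail it and stay the longer one. Both bonds should remain distant from their final lengths, and the diene should be only partly pyramidalized. The forecaster concluded that the transition state should sit about midway between reactant and product, in the central region.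

Now the calculation. What follows is free energy (harmonic, 1 M) at ωB97M-V/def2-TZVP on geometries from B3LYP-D3(BJ)/def2-SVP in the gas phase, with each barrier counted from the minimum at the reactant end of the path, wherever nothing else is named. For this step the calculation returns a barrier that comes to 31.8 kcal/mol above the minimum at the reactant end of the path, in free energy (harmonic, 1 M) at ωB97M-V/def2-TZVP//B3LYP-D3(BJ)/def2-SVP in the gas phase. The blind forecast of 28.0 kcal/mol for the barrier in free energy (harmonic, 1 M) above the minimum at the reactant end of the path at ωB97M-V/def2-TZVP//B3LYP-D3(BJ)/def2-SVP in the gas phase lies 3.8 kcal/mol under the calculated value. The step as a whole comes with a reaction energy of -34.3 kcal/mol between the minima at the two ends of the path, in free energy (harmonic, 1 M) at ωB97M-V/def2-TZVP//B3LYP-D3(BJ)/def2-SVP in the gas phase.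

The next question concerns the geometry of the saddle point. Its shape is cis: the two atoms on C7 and C4 that lie in neither ring are on the same side of that bond, so the ring fusion is cis. The bond to the fluorine-bearing carbon comes out with a C5-C9 distance of 2.28 Å at the transition state. The forecast of 2.38 Å for C5-C9 is 0.10 Å longer than the calculated value and counts as a hit. The bond that closes the five-membered ring has a C7-C4 distance of 2.25 Å. The forecast of 2.18 Å for C7-C4 is 0.07 Å shorter than the calculated value and counts as a hit. In the finished product the optimised structure has a C5-C9 distance of 1.53 Å at the product end of the path and a C7-C4 distance of 1.55 Å.

Bond orders then show how far the change has gone. The bond orders are of Wiberg's kind, in the IAO basis and the charges are IAO charges, at B3LYP-D3(BJ)/def2-SVP. The two new bonds show a C5-C9 bond order of 0.33 at the transition state and a C7-C4 bond order of 0.33. C7-C4 and C5-C9 are about equally far along at the transition state. Within the diene the calculation has a C1-C6 bond order of 1.31 at the transition state, a C5-C1 bond order of 1.54 and a C6-C7 bond order of 1.42. The dienophile has a C9-C4 bond order of 1.51. The path runs in one stage, and along the path C5-C9 and C7-C4 change together. On average the two forming bonds stand at 33% of their change in bond order at the transition state. The blind forecast that the transition state would be central does not hold: this is an early transition state.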